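Before any bond is drawn, what can be known of the two molecules that meet here? Partner A is `O=C1CC/[N+:1](=[CH:7]/c2ccccc2)[N-:2]1`, which bears N1, N2 and C7, and partner B is `[CH2:5]=[O:4]`, which bears O4 and C5. Their frontier orbitals come first. In the calculation, partner A has the HOMO of partner A at -5.8 eV at B3LYP-D3(BJ)/def2-SVP and the LUMO of partner A at -2.1 eV at B3LYP-D3(BJ)/def2-SVP. Partner B has the HOMO of partner B at -7.4 eV at B3LYP-D3(BJ)/def2-SVP and the LUMO of partner B at -1.3 eV at B3LYP-D3(BJ)/def2-SVP. Which pairing of a filled with an empty orbital lies closer? The gap from the HOMO of partner B to the LUMO of partner A at B3LYP-D3(BJ)/def2-SVP, 5.3 eV, is larger than the gap from the HOMO of partner A to the LUMO of partner B at B3LYP-D3(BJ)/def2-SVP, 4.5 eV.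

The step itself is drawn as `O=C1CC/[N+:1](=[CH:7]/c2ccccc2)[N-:2]1.[CH2:5]=[O:4]>>O=C1CC[N:1]2[C@H:7](c3ccccc3)[CH2:5][O:4][N:2]12`. As drawn, from left to right, this step is a 1,3-dipolar cycloaddition of an azomethine imine to a carbonyl group. This way round is one of two ways in which these two partners could add; calculation alone does not settle which way such partners take in an experiment.

What must change? Two bonds form, C7-C5 and N2-O4. C7-N1 drops to a single bond, and C5-O4 drops to a single bond. The phenyl group sits on C7, and the ring carbonyl group is bonded to N2. The product carries a new five-membered ring fused to the old one. Three things are open: does an intermediate stand on the way, how far has each new bond come at the saddle point, and what does the passage cost?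

On the first question, the path runs in two stages through a single transition state, with no minimum between them. That saddle point has a single imaginary frequency of 186i cm-1, and its geometry has C7-C5 at 1.72 Å and N2-O4 at 2.11 Å at the transition state. For comparison, the optimised path ends with a C7-C5 distance of 1.56 Å at the product end of the path and an N2-O4 distance of 1.55 Å. To measure progress, a definition is needed: by bond order is meant the Wiberg bond order in the IAO basis, by charge the IAO charge, at B3LYP-D3(BJ)/def2-SVP. Which new bond has come further? C7-C5 has made 77% of its change in bond order at the transition state, and N2-O4 has made 41% of its change in bond order. Along the path N2-O4 lags behind C7-C5. Where between the two ends does this point lie? The saddle point is central.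

Which partner gives electrons on the way there? Partner A has given up 0.31 e of charge at the transition state, and partner B has taken up 0.31 e of charge at the transition state.

Now the costs, and with them a convention: unless something else is named, an energy here is a free energy (harmonic, 1 M) at ωB97M-V/def2-TZVP on geometries from B3LYP-D3(BJ)/def2-SVP in the gas phase and a barrier is counted from the separated molecules. What does it take to bend each partner into shape? Partner A needs 36.3 kcal/mol of electronic energy to distort partner A into its transition-state shape at B3LYP-D3(BJ)/def2-SVP in the gas phase. Partner B needs 24.1 kcal/mol of electronic energy to distort partner B into its transition-state shape at B3LYP-D3(BJ)/def2-SVP in the gas phase. Opposite these stands an electronic interaction energy of -40.6 kcal/mol between the two distorted partners at the transition state at B3LYP-D3(BJ)/def2-SVP in the gas phase.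

How high is the pass? The calculation gives a barrier of 33.3 kcal/mol at ωB97M-V/def2-TZVP//B3LYP-D3(BJ)/def2-SVP in the gas phase, in free energy (harmonic, 1 M), above the separated molecules. And where does the step end? It closes with a 22.6 kcal/mol reaction energy at ωB97M-V/def2-TZVP//B3LYP-D3(BJ)/def2-SVP in the gas phase, in free energy (harmonic, 1 M), between the separate, relaxed molecules of the two sides.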